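The structures come first: `O=[C:8]=[CH:4]/[CH:9]=[C:1](/c1ccco1)[CH:3]=[CH2:6]>>O=[C:8]1[CH2:6][CH:3]=[C:1](c2ccco2)[CH:9]=[CH:4]1`.

The forecaster thought first of the ketene carbon C8 and the methylene carbon C6. It reasoned that rotation about the single bonds would bring these two together.

What does the drawing itself show? C8 carries the oxygen and is doubly bonded to C4. C9 is doubly bonded to C1, which bears the furan ring, and C3 is doubly bonded to C6. In the product, C8-C6 is a new bond. C3-C6, C8-C4 and C9-C1 each drop to a single bond, while C4-C9 and C1-C3 each rise to a double bond. The product holds a six-membered ring with a carbonyl group in it.

As drawn, from left to right, this step is a six-electron ring closure of a dienylketene to a cyclohexa-2,4-dienone.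

Three things have to be known: how high the barrier is, how long the forming bond is at the transition state, and where that transition state lies along the path.

The forecaster reasoned that the central carbon C8 was electrophilic and unencumbered. It argued that the ketene could engage the diene without much distortion. The forecaster expected a strongly downhill step, since a cumulated ketene would be traded for a conjugated carbonyl and a six-membered ring. It expected the furyl group on C1 to leave the barrier roughly unchanged. The forecaster thought that part of the barrier would be the cost of reaching a helical arrangement. The barrier should therefore be low. With so large a driving force, the transition state should come early. The forecaster expected C8-C6 to be slightly shorter at the ketene end than the usual forming bond of such a closure.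

Before any energy can mean anything, its convention must be fixed: barriers are counted from the minimum at the reactant end of the path; unless something else is named they are given in electronic energy, in the gas phase, at ωB97M-V/def2-TZVP//B3LYP-D3(BJ)/def2-SVP. Across the whole step the calculation gives a -27.7 kcal/mol reaction energy in electronic energy between the minima at the two ends of the path at ωB97M-V/def2-TZVP//B3LYP-D3(BJ)/def2-SVP in the gas phase.

How high is the climb? The path carries a 10.9 kcal/mol barrier in electronic energy above the minimum at the reactant end of the path at ωB97M-V/def2-TZVP//B3LYP-D3(BJ)/def2-SVP in the gas phase. The blind forecast of 14.0 kcal/mol for the barrier in electronic energy above the minimum at the reactant end of the path at ωB97M-V/def2-TZVP//B3LYP-D3(BJ)/def2-SVP in the gas phase lies 3.1 kcal/mol over the calculated value.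

Does anything stand between the two ends? The path runs in one stage.

How long is the new bond along that path? The optimised structures have C8-C6 measuring 1.53 Å at the product end of the path and C8-C6 measuring 2.19 Å at the transition state. The forecast of 2.15 Å for C8-C6 is 0.04 Å shorter than the calculated value and counts as a hit.

The remaining questions need a definition: by bond order is meant the Wiberg bond order in the IAO basis, by charge the IAO charge, at B3LYP-D3(BJ)/def2-SVP.

What do the two carbons of the new bond carry? The calculation has a charge of 0.44 e on C8 at the reactant end of the path and a charge of 0.40 e on C8 at the transition state. The methylene end shows a charge of -0.28 e on C6 at the reactant end of the path and a charge of -0.32 e on C6 at the transition state.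

How far has the new bond come? C8-C6 has covered 28% of the way to its product bond order, with C8-C6 with a bond order of 0.29.

And the bonds of the chain? Next come C3-C6 with a bond order of 1.61, C8-C4 with a bond order of 1.44 and C9-C1 with a bond order of 1.46. The remaining pair stands as C4-C9 with a bond order of 1.32 and C1-C3 with a bond order of 1.21.

The blind forecast that the transition state would be early holds: the transition state is early.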